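The question is which bonds this step makes and loses, and what correction links its reaction energy in two kinds of energy. In the drawn reaction, `COC(=O)C[N+:1](=[CH2:6])[O-:3].C[C:7]#[CH:9]>>COC(=O)C[N:1]1[CH2:6][C:7](C)=[CH:9][O:3]1`, a methyl ester group stands one methylene away from N1, a methyl group sits on C7, C6 carries two hydrogens and C9 carries one. The step drawn here, read from left to right, is a 1,3-dipolar cycloaddition of a nitrone to an alkyne. The left side holds two molecules. The nitrone `[CH2:6]=[N+:1]([O-:3])CC(=O)OC` has a formal positive charge on N1 and a formal negative charge on O3, and its C6 is a methylene end doubly bonded to N1. Propyne, `[CH:9]#[C:7]C`, is a terminal alkyne whose triple bond lies between C7 and C9. The right side holds one molecule, `COC(=O)C[N:1]1[CH2:6][C:7](C)=[CH:9][O:3]1`, a neutral five-membered ring built from N1, C6, C7, C9 and O3. Two bonds form: C6-C7 joins the methylene end of the nitrone to the methyl-bearing alkyne carbon, and O3-C9 joins the nitrone oxygen to the terminal alkyne carbon. C6-N1 drops to a single bond, and C7-C9 drops to a double bond, which stands inside the ring of the product. No drawn bond breaks outright. The formal charges on N1 and O3 are absent from the product. Everything here is at B3LYP-D3(BJ)/def2-SVP in the gas phase, the geometries and harmonic frequencies too; for both reaction energies the reactant side's energy is taken off the product side's: a difference between the separate, relaxed molecules of the two sides; in this class two molecules become one; each species counts as an ideal gas at 1 atm, 298.15 K. The electronic reaction energy of this step, -51.8 kcal/mol, becomes -34.6 kcal/mol in free energy: the correction amounts to +17.2 kcal/mol. +13.9 kcal/mol is the entropy term by itself: two freely moving molecules have become one, which trades translation and rotation for vibration; zero-point energy and thermal enthalpy make up the other +3.3 kcal/mol of the correction. Over all 22,021 computed steps in which two molecules become one, whatever their class, none larger than 28 non-hydrogen atoms, the corrections have their median at +18.1 kcal/mol; +16.1 kcal/mol to +19.7 kcal/mol holds four in five; where no class is known, add 18.1 kcal/mol to the electronic reaction energy and keep a margin of 2.0 kcal/mol. That count is mostly of cycloadditions, though, and a whole class of any kind can lie outside its margin, often at about 15 kcal/mol. Counting this class alone, 422 steps give a median correction of +16.9 kcal/mol, four in five between +15.4 kcal/mol and +18.3 kcal/mol; this step lies inside that range. For a further step of the class: add 16.9 kcal/mol to its electronic reaction energy to obtain the one in free energy; margin 1.5 kcal/mol, that range's farthest reach from its median; the margins told here describe the correction's spread, not the reaction energy's accuracy. On this step, by the count of molecules alone, -51.8 kcal/mol plus 18.1 kcal/mol gives -33.7 kcal/mol, 0.9 kcal/mol from the computed -34.6 kcal/mol: inside the count's margin of 2.0 kcal/mol. By the class's median, -51.8 kcal/mol plus 16.9 kcal/mol, the estimate for this step is -34.9 kcal/mol: a gap of 0.3 kcal/mol to the computed -34.6 kcal/mol, inside the class's margin of 1.5 kcal/mol; here the class's rule comes nearer.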